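The bonds that have to be made in `CC/[C:7](C)=[S+:2]/[O-:9].COC(=O)[CH:8]=[CH2:4]>>CC[C@@:7]1(C)[S:2][O:9][C@@H:8](C(=O)OC)[CH2:4]1` are C7-C4 and O9-C8. The step drawn here, read from left to right, is a 1,3-dipolar cycloaddition of a sulfine (a thiocarbonyl oxide) to an alkene. This sulfine has two forms, and this step starts from the one with the larger group on carbon across from the oxygen; its barrier and reaction energy count from that form alone. In the sulfine `CC/[C:7](C)=[S+:2]/[O-:9]`, C7 carries a methyl and an ethyl group and is double-bonded to S2, which bears a formal positive charge. O9 is singly bonded to S2 and bears a formal negative charge. The alkene is methyl acrylate, `COC(=O)[CH:8]=[CH2:4]`: C4 is a methylene end, and C8 carries one hydrogen and the methoxycarbonyl group. As drawn, C7-S2 drops to a single bond and C4-C8 drops to a single bond, and the formal charges on S2 and O9 are gone. At the saddle point the reacting atoms form a ring of five atoms, in the endo arrangement, and the carbonyl group on C8 is s-cis. The product `CC[C@@:7]1(C)[S:2][O:9][C@@H:8](C(=O)OC)[CH2:4]1` is a five-membered ring of C7, S2, O9, C8 and C4, with sulfur and oxygen as neighbours. In it, C7 and C8 are both drawn as stereocentres. Every structure stays as optimised in the gas phase; a solvent model changes the energy alone; all barriers rest on electronic energies from B3LYP-D3(BJ)/def2-SVP; as its zero a barrier has the separated molecules. For this step the calculation gives a barrier of 7.4 kcal/mol in the gas phase and of 9.4 kcal/mol in a conductor-like polarizable continuum model of acetonitrile: the change of medium shifts the barrier by +2.0 kcal/mol. Looking at all 492 counted steps of this class, a median shift of +2.5 kcal/mol is found, and a span of +1.2 kcal/mol to +3.6 kcal/mol for eight of ten; this step, itself counted, lies within that span. As for a further step of this class, to get the barrier in the conductor-like model of acetonitrile, add 2.5 kcal/mol to the one in the gas phase, the margin being 1.3 kcal/mol, the farthest that the span runs from its median; the margin is as wide as the shift scatters in the class and says nothing of a model's accuracy; with 1.3 kcal/mol of margin on 2.5 kcal/mol, eight cases of ten share the sign of the shift, while its size runs from +1.2 kcal/mol to +3.6 kcal/mol. This step's barrier by the rule is 7.4 kcal/mol plus 2.5 kcal/mol, which is 9.9 kcal/mol, while the conductor-like model of acetonitrile gives 9.4 kcal/mol, and that leaves 0.5 kcal/mol, inside the margin; without the 2.5 kcal/mol of the rule the gap is 2.0 kcal/mol. Oxidised sulfur needs a larger basis than def2-SVP. With the geometries unchanged, a better level, ωB97M-V/def2-TZVP, gives this step a gas-phase barrier of 18.8 kcal/mol.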